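At the reacting atoms of `C[Si](C)(C)O[CH2:8][C:1][O:9]C>>C[Si](C)(C)O/[CH:8]=[CH:1]/[O:9]C`, a trimethylsilyloxy group stands on C8 and a methoxy group, attached through O9, stands on C1.

As drawn, from left to right, this step is a 1,2-shift of hydrogen in a singlet carbene.

On the left, `C[O:9][C:1][CH2:8]O[Si](C)(C)C` is a carbene with C1 as its carbene centre. C1 carries no hydrogen on this side, while C8 carries two hydrogens, H8 among them. On the right, `C[O:9]/[CH:1]=[CH:8]/O[Si](C)(C)C` is an alkene that bears one oxygen on each of its two carbons, and the drawing places the methoxy and trimethylsilyloxy groups on opposite sides of the double bond. The new bond on the product side is H8-C1. The bond that is gone is H8-C8. C8-C1, drawn as a single bond in the carbene, rises to a double bond. In the alkene, C1 and C8 each carry one hydrogen.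

The class is one in which one molecule becomes another; energies, geometries and harmonic frequencies alike come from B3LYP-D3(BJ)/def2-SVP, gas phase; the two reaction energies told here are taken between the reactant and the product, each at its lowest located minimum, as the product side's energy less the reactant side's. This step's reaction energy is -49.2 kcal/mol in electronic energy and -47.5 kcal/mol with zero-point energy: a correction of +1.7 kcal/mol. The correction is a change in zero-point energy, the energy that every vibration keeps even at absolute zero: as many molecules leave as entered, and what changes is how stiff the vibrations are. Taking every class together, over 14,077 computed steps in which one molecule becomes another, none larger than 26 non-hydrogen atoms, 0.0 kcal/mol is the median correction, and from -0.9 kcal/mol to +1.8 kcal/mol lie four in five; so a step of no known class is estimated by its electronic reaction energy unchanged, with 1.8 kcal/mol as the margin. For the 117 steps counted in this class alone the correction has a median of +1.6 kcal/mol and spans +0.8 kcal/mol to +2.0 kcal/mol in four cases of five; this step's own correction lies inside that range. The finer rule puts the reaction energy with zero-point energy of a further step of the class at its electronic reaction energy plus 1.6 kcal/mol, margin 0.8 kcal/mol, as far as that range reaches from the median; the margins told here describe the correction's spread, not the reaction energy's accuracy. Here the rule by the count of molecules leaves -49.2 kcal/mol as it stands, and the calculation gives -47.5 kcal/mol: a gap of 1.7 kcal/mol, inside that rule's margin of 1.8 kcal/mol. By the class's median, -49.2 kcal/mol plus 1.6 kcal/mol, the estimate for this step is -47.6 kcal/mol: a gap of 0.1 kcal/mol to the computed -47.5 kcal/mol, inside the class's margin of 0.8 kcal/mol; here the class's rule comes nearer.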